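`CC(=O)[N-:2]/[N+:4](C)=[N:8]/C.CO[C:9](C)=[CH2:5]`

The job here is two new bonds, N8-C5 and N2-C9, while N8-N4 drops to a single bond and C5-C9 drops to a single bond: `CC(=O)[N-:2]/[N+:4](C)=[N:8]/C.CO[C:9](C)=[CH2:5]>>CO[C@@:9]1(C)[N:2](C(C)=O)[N:4](C)[N:8](C)[CH2:5]1`. As drawn, from left to right, this step is a 1,3-dipolar cycloaddition of an azimine to an alkene. On the left stands `CC(=O)[N-:2]/[N+:4](C)=[N:8]/C`, an open chain of three nitrogens, N2, N4 and N8. N2 is the end with the formal negative charge, and it carries an acetyl group. N4, in the middle, has the formal positive charge and a methyl group. N8, the other end, carries a methyl group as well. Beside it stands the alkene `CO[C:9](C)=[CH2:5]`. Its C5 is a bare methylene end, and its C9 carries a methoxy group and a methyl group. The methyl-bearing end of the nitrogen chain meets the methylene end of the alkene, and the acetyl-bearing end meets the carbon with the methoxy group. On the right stands one molecule, `CO[C@@:9]1(C)[N:2](C(C)=O)[N:4](C)[N:8](C)[CH2:5]1`, with a five-membered ring of three nitrogens and two carbons. Every bond in that ring is drawn single, and the formal charges of the chain are gone from the drawing. C9 is a stereocentre in the product, and the drawing gives one configuration there. For both reaction energies the reactant side's energy is taken off the product side's: a difference between the separate, relaxed molecules of the two sides; the class is one in which two molecules become one; everything here is at B3LYP-D3(BJ)/def2-SVP in the gas phase, the geometries and harmonic frequencies too; free energies are for ideal gases at 298.15 K, each species at 1 atm. In electronic energy the reaction energy is -43.9 kcal/mol, in free energy -24.7 kcal/mol: this step's correction comes to +19.2 kcal/mol. By itself the entropy term is +16.1 kcal/mol: of two molecules' translation and rotation only one molecule's is left in the product; the rest of the correction, +3.1 kcal/mol, is zero-point energy and thermal enthalpy. Taking every class together, over 22,021 computed steps in which two molecules become one, none larger than 28 non-hydrogen atoms, around a median of +18.1 kcal/mol, four in five of the corrections lie from +16.1 kcal/mol to +19.7 kcal/mol; for a step whose class is not counted, that gives: electronic reaction energy plus 18.1 kcal/mol, margin 2.0 kcal/mol. The margin is too narrow for some kinds of joining, though, whose correction is only about 15 kcal/mol. The 232 steps counted for this class have their median correction at +19.0 kcal/mol, and four in five of the corrections lie between +17.4 kcal/mol and +19.8 kcal/mol; this step lies inside that range. To estimate the reaction energy in free energy of a further step of this class, add 19.0 kcal/mol to its electronic reaction energy and allow 1.6 kcal/mol (how far that range reaches from its median); neither margin says how accurate a reaction energy is at this level: each measures the spread of the correction. The coarser rule, worked on this step, gives -25.8 kcal/mol where the calculation has -24.7 kcal/mol: 1.1 kcal/mol apart, inside the coarser rule's margin of 2.0 kcal/mol. By the class's median, -43.9 kcal/mol plus 19.0 kcal/mol, the estimate for this step is -24.9 kcal/mol: a gap of 0.2 kcal/mol to the computed -24.7 kcal/mol, inside the class's margin of 1.6 kcal/mol; the nearer estimate is the class's.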